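The ring of atoms in which the bonds change has five members at the saddle point, and the reaction as drawn names them: `CC(=O)[CH:6]=[N+:9]=[N-:7].c1coc([C:2]#[CH:1])c1>>CC(=O)[C@H:6]1[N:9]=[N:7][C:2](c2ccco2)=[CH:1]1`. As drawn, from left to right, this step is a 1,3-dipolar cycloaddition of a diazo compound to an alkyne.

I start from the drawing. In the diazo compound, C6 carries the acetyl group and a hydrogen and is bonded to N9, and N9 is bonded to the end atom N7. In the alkyne, C1 carries a hydrogen and C2 carries the furan ring. Two bonds form: C6-C1 closes one side of the new ring and N7-C2 closes the other. C6-N9 drops to a single bond. C1-C2 is drawn triple on the left and double on the right.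

The saddle point and the minima on both sides were optimised at B3LYP-D3(BJ)/def2-SVP, and every other level here is a single point on those geometries. How high is the barrier for this step? How far does that number differ from level to level? And what does the whole step release?

The setting, unless another is named: electronic energy, B3LYP-D3(BJ)/def2-SVP, the gas phase, with a barrier measured from the separated molecules.

I take the shifts before the barriers. ωB97X-D/def2-SVP keeps the basis set of the geometry's own level and brings in another functional. Here, set against B3LYP-D3(BJ)/def2-SVP, ωB97X-D/def2-SVP//B3LYP-D3(BJ)/def2-SVP raises the barrier, counted from the separated molecules, by 2.7 kcal/mol; both barriers are in electronic energy in the gas phase. Then the basis set changes: set against B3LYP-D3(BJ)/def2-SVP, ωB97X-D/6-311+G(d,p)//B3LYP-D3(BJ)/def2-SVP raises the barrier, counted from the separated molecules, by 4.1 kcal/mol; both barriers are in electronic energy in the gas phase. With that basis set held, another functional enters: set against B3LYP-D3(BJ)/def2-SVP, M06-2X/6-311+G(d,p)//B3LYP-D3(BJ)/def2-SVP raises the barrier, counted from the separated molecules, by 3.0 kcal/mol; both barriers are in electronic energy in the gas phase. The final level brings its own functional and its own basis set: set against B3LYP-D3(BJ)/def2-SVP, ωB97M-V/def2-TZVP//B3LYP-D3(BJ)/def2-SVP raises the barrier, counted from the separated molecules, by 3.4 kcal/mol; both barriers are in electronic energy in the gas phase.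

Now the barriers themselves, in the same order. The calculation starts from a 13.5 kcal/mol barrier at B3LYP-D3(BJ)/def2-SVP in the gas phase, in electronic energy, above the separated molecules. The first single point gives a 16.2 kcal/mol barrier at ωB97X-D/def2-SVP//B3LYP-D3(BJ)/def2-SVP in the gas phase, in electronic energy, above the separated molecules. The change of basis set brings a 17.6 kcal/mol barrier at ωB97X-D/6-311+G(d,p)//B3LYP-D3(BJ)/def2-SVP in the gas phase, in electronic energy, above the separated molecules. Next comes a 16.5 kcal/mol barrier at M06-2X/6-311+G(d,p)//B3LYP-D3(BJ)/def2-SVP in the gas phase, in electronic energy, above the separated molecules. The list closes with a 16.9 kcal/mol barrier at ωB97M-V/def2-TZVP//B3LYP-D3(BJ)/def2-SVP in the gas phase, in electronic energy, above the separated molecules.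

Now the whole step, from the two starting molecules to the ring product `CC(=O)[C@@H]1C=C(c2ccco2)N=N1`. The geometry's own level gives a reaction energy of -49.0 kcal/mol at B3LYP-D3(BJ)/def2-SVP in the gas phase, in electronic energy, between the separate, relaxed molecules of the two sides. The first single point gives a reaction energy of -55.5 kcal/mol at ωB97X-D/def2-SVP//B3LYP-D3(BJ)/def2-SVP in the gas phase, in electronic energy, between the separate, relaxed molecules of the two sides. The change of basis set brings a reaction energy of -51.6 kcal/mol at ωB97X-D/6-311+G(d,p)//B3LYP-D3(BJ)/def2-SVP in the gas phase, in electronic energy, between the separate, relaxed molecules of the two sides. Next comes a reaction energy of -49.2 kcal/mol at M06-2X/6-311+G(d,p)//B3LYP-D3(BJ)/def2-SVP in the gas phase, in electronic energy, between the separate, relaxed molecules of the two sides. The list closes with a reaction energy of -51.6 kcal/mol at ωB97M-V/def2-TZVP//B3LYP-D3(BJ)/def2-SVP in the gas phase, in electronic energy, between the separate, relaxed molecules of the two sides.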